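`Br[C:2]([CH:9]=[CH2:6])=[CH2:8].C/[N:7]=[CH:4]/c1ccncc1`

The ring in which the bonds change holds six reacting atoms at the saddle point, C8, C2, C9, C6, N7 and C4, in the step `Br[C:2]([CH:9]=[CH2:6])=[CH2:8].C/[N:7]=[CH:4]/c1ccncc1>>C[N:7]1[CH2:6][CH:9]=[C:2](Br)[CH2:8][C@H:4]1c1ccncc1`. The saddle point is exo.

What do the structures say must happen in that ring? The first molecule is a chain of four carbons with double bonds C8-C2 and C9-C6, and bromine stands on C2. The second has a double bond between C4 and N7, with a methyl group on N7 and a pyridine ring on C4. C8-C4 and C6-N7 are the two new bonds. C2-C9 rises to a double bond, while C8-C2, C9-C6 and C4-N7 each drop to a single bond. The product is a six-membered ring with bromine on C2. As drawn, from left to right, this step is a hetero-Diels-Alder reaction of a diene with a heterodienophile.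

Where does the geometry come from? The saddle point and the minima on both sides were optimised at B3LYP-D3(BJ)/def2-SVP in the gas phase. Every other level here is a single point on those geometries, with no further optimisation. This leaves two questions open: how high is the barrier at the geometry's own level, and what does each other level give for this one saddle point?

The level is B3LYP-D3(BJ)/def2-SVP in the gas phase, the energies are given in electronic energy and a barrier is counted from the separated molecules, unless something else is named. For the step as drawn, the calculation finds a barrier of 13.7 kcal/mol above the separated molecules, in electronic energy at B3LYP-D3(BJ)/def2-SVP in the gas phase.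

What comes of the barrier at B3LYP/def2-SVP, which keeps the basis set of the geometry's level? Its single point gives a barrier of 24.5 kcal/mol above the separated molecules, in electronic energy at B3LYP/def2-SVP//B3LYP-D3(BJ)/def2-SVP in the gas phase.

Next, B3LYP-D3(BJ)/def2-TZVP keeps the functional of the geometry's level and changes the basis set. That single point yields a barrier of 17.4 kcal/mol above the separated molecules, in electronic energy at B3LYP-D3(BJ)/def2-TZVP//B3LYP-D3(BJ)/def2-SVP in the gas phase.

What, then, does another functional on that basis set give? At the end of the series stands a barrier of 19.3 kcal/mol above the separated molecules, in electronic energy at M06-2X/def2-TZVP//B3LYP-D3(BJ)/def2-SVP in the gas phase.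

And the reaction energy, taken in the same order of levels? The geometry's own level arrives at a -32.6 kcal/mol reaction energy between the separate, relaxed molecules of the two sides, in electronic energy at B3LYP-D3(BJ)/def2-SVP in the gas phase. The first single point comes to a -21.6 kcal/mol reaction energy between the separate, relaxed molecules of the two sides, in electronic energy at B3LYP/def2-SVP//B3LYP-D3(BJ)/def2-SVP in the gas phase. The second brings a -25.0 kcal/mol reaction energy between the separate, relaxed molecules of the two sides, in electronic energy at B3LYP-D3(BJ)/def2-TZVP//B3LYP-D3(BJ)/def2-SVP in the gas phase. The third yields a -31.9 kcal/mol reaction energy between the separate, relaxed molecules of the two sides, in electronic energy at M06-2X/def2-TZVP//B3LYP-D3(BJ)/def2-SVP in the gas phase.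

How far does each barrier stand from that of the geometry's own level? Taking the single points in turn, from B3LYP-D3(BJ)/def2-SVP to B3LYP/def2-SVP//B3LYP-D3(BJ)/def2-SVP the barrier, counted from the separated molecules, rises by 10.8 kcal/mol; both barriers are in electronic energy in the gas phase. With the change of basis set, from B3LYP-D3(BJ)/def2-SVP to B3LYP-D3(BJ)/def2-TZVP//B3LYP-D3(BJ)/def2-SVP the barrier, counted from the separated molecules, rises by 3.7 kcal/mol; both barriers are in electronic energy in the gas phase. For the last single point, from B3LYP-D3(BJ)/def2-SVP to M06-2X/def2-TZVP//B3LYP-D3(BJ)/def2-SVP the barrier, counted from the separated molecules, rises by 5.6 kcal/mol; both barriers are in electronic energy in the gas phase.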